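In `COC(=O)[C:7]1=[C:6](C2CC2)[CH2:3][O:2][C:1](=O)[CH2:5]1>>COC(=O)[C:7]([C:6](C1CC1)=[CH2:3])=[CH2:5].O=[C:1]=[O:2]`, C5-C1 and C3-O2 have to break and three bonds have to gain order: what kind of step is this, and how high is its barrier? As drawn, from left to right, this step is a retro-hetero-Diels-Alder loss of carbon dioxide from a 3,6-dihydro-2-pyranone to a diene. The reactant `COC(=O)[C:7]1=[C:6](C2CC2)[CH2:3][O:2][C:1](=O)[CH2:5]1` is a six-membered ring that runs C1, O2, C3, C6, C7, C5 and back to C1. C1 is the lactone carbonyl carbon: it carries a doubly bound oxygen and has single bonds to O2 and C5. O2 is the ring oxygen, and it links C1 to C3. C3 and C5 are methylene carbons, each bearing two hydrogens; C3 stands between O2 and C6, and C5 between C1 and C7. The one double bond of the ring is C7-C6. C7 bears the methyl ester group and C6 the cyclopropyl group. C5-C1 and C3-O2 are the two bonds that break, and they flank the pair C1 and O2, so that pair leaves the ring. No new connection forms between atoms that were apart: the other four changes are changes of order between neighbours. C5-C7 rises to a double bond, C6-C3 rises to a double bond, and O2-C1 rises to a double bond, while C7-C6 drops to a single bond. What is new is the open chain `[CH2:5]=[C:7]([C:6](=[CH2:3])C1CC1)C(=O)OC`, whose two double bonds end in the methylene carbons C3 and C5, and beside it `O=[C:1]=[O:2]`, in which C1 bears two doubly bound oxygens. Both barriers are electronic energies in the gas phase, counted from the reactant at its lowest located minimum, on geometries from B3LYP-D3(BJ)/def2-SVP. -2.0 kcal/mol: by so much this step's barrier moves from M06-2X/def2-TZVP, 52.1 kcal/mol, to ωB97M-V/def2-TZVP, 50.1 kcal/mol. Of its class 476 steps are computed alike: for them that move has a median of -1.4 kcal/mol, and eight of ten lie between -1.8 kcal/mol and -0.9 kcal/mol: this step lies under the lower end of that span. What to allow for on a next step of this class computed alike: 0.5 kcal/mol around the barrier at M06-2X/def2-TZVP with the class's median added, as in eight of ten or more of these steps. Held against this step: the sum, 50.7 kcal/mol, lies 0.6 kcal/mol from the barrier at ωB97M-V/def2-TZVP, 50.1 kcal/mol: outside the allowance.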